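The bonds that change are named by the atom labels of the reaction `O=[C:3]=[CH:5]Br.CC(C)OC[CH:7]=[O:1]>>CC(C)OC[C@@H:7]1[C@H:5](Br)[C:3](=O)[O:1]1`. As drawn, from left to right, this step is a [2+2] cycloaddition of a ketene with a carbonyl compound to a beta-lactone. Two bonds form, C5-C7 and C3-O1, and each joins the ketene to the aldehyde. C5-C3, the double bond between the central carbon of the ketene and its bromine-bearing end, drops to a single bond. C7-O1, the carbonyl double bond of the aldehyde, drops to a single bond. Every pair of atoms bonded on the left is still bonded on the right, and no bond is lost outright. The left side holds two molecules, bromoketene `O=[C:3]=[CH:5]Br` and the aldehyde `CC(C)OC[CH:7]=[O:1]`. C5 carries bromine and one hydrogen, and C3 carries a terminal oxygen by a double bond. C7, the aldehyde carbon, carries one hydrogen and a methylene group, and the ether oxygen on that methylene group bears an isopropyl group. The right side holds a single molecule, `CC(C)OC[C@H:7]1[O:1][C:3](=O)[C@H:5]1Br`, a four-membered ring of three carbons and one oxygen. In this product, C5 and C7 are stereocentres, each drawn with a defined configuration. A reaction energy is the difference between the separate, relaxed molecules of the two sides; electronic energies in the gas phase are used throughout; one set of geometries, optimised at B3LYP-D3(BJ)/def2-SVP, serves both levels. This step's reaction energy is -32.1 kcal/mol at B3LYP/def2-SVP and -38.0 kcal/mol at B3LYP-D3(BJ)/def2-SVP; the shift is -5.9 kcal/mol. For this class (383 counted steps), the shift has a median of -5.6 kcal/mol, eight of ten from -7.2 kcal/mol to -4.3 kcal/mol; this step is among those counted and lies inside that span. On a further step of the class, the class's rule gives that step's reaction energy at B3LYP-D3(BJ)/def2-SVP as the one at B3LYP/def2-SVP less 5.6 kcal/mol, allowing 1.6 kcal/mol (how far that span reaches from its median); the margin tells how well the one level can stand in for the other in this class, not how accurate either is. Worked on this step, -32.1 kcal/mol less 5.6 kcal/mol makes -37.7 kcal/mol, against -38.0 kcal/mol at B3LYP-D3(BJ)/def2-SVP, a gap of 0.3 kcal/mol, inside the margin.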